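In `FC(F)[C:2]#[N+:7][S-:8].C/[CH:6]=[N:9]/c1ccc(Cl)cc1>>C[C@H:6]1[C:2](C(F)F)=[N:7][S:8][N:9]1c1ccc(Cl)cc1`, the bonds that have to be made are C2-C6 and S8-N9, and the drawing marks none for breaking.

The step drawn here, read from left to right, is a 1,3-dipolar cycloaddition of a nitrile sulfide to an imine.

This way round is one of two ways in which these two partners could add; calculation alone does not settle which way such partners take in an experiment.

What does the nitrile sulfide bring? It is drawn as `FC(F)[C:2]#[N+:7][S-:8]`, a chain running from C2 through N7 to S8. C2 is joined to N7 by a triple bond, and N7 is joined to S8 by a single bond. N7 carries a formal positive charge and S8 a formal negative charge. The remaining substituent on C2 is a difluoromethyl group.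

What does the imine bring? It is drawn as `C/[CH:6]=[N:9]/c1ccc(Cl)cc1`. C6 carries a methyl group and a hydrogen, and it is joined to N9 by a double bond. N9 carries a para-chlorophenyl group.

What stands on the product side? The single molecule `C[C@H:6]1[C:2](C(F)F)=[N:7][S:8][N:9]1c1ccc(Cl)cc1` contains a five-membered ring of two carbons, two nitrogens and one sulfur.

Where do the new bonds lie? C2-C6 joins the carbon end of the nitrile sulfide to the imine carbon. S8-N9 joins the sulfur end to the imine nitrogen.

What becomes of the old multiple bonds? C6-N9 drops to a single bond. C2-N7, drawn triple on the reactant side, is drawn double on the product side.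

What is new at the atoms themselves? The formal charges on N7 and S8 are gone. C6 is now a stereocentre, bound to its methyl group, its hydrogen, C2 and N9, and the product is drawn with one configuration there.

The energies are electronic, in the gas phase; reaction energies are differences between the separate, relaxed molecules of the two sides; the geometries come from B3LYP-D3(BJ)/def2-SVP and stay the same at both levels.

The reaction energy of this step is -35.1 kcal/mol at B3LYP-D3(BJ)/def2-SVP, -31.6 kcal/mol at B3LYP-D3(BJ)/def2-TZVP; that is a shift of +3.5 kcal/mol.

Within the class, over 69 counted steps, the shift has a median of +5.1 kcal/mol, eight of ten from +3.6 kcal/mol to +6.6 kcal/mol; this step, not one of those counted, lies under that span.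

As to a further step of the class, the estimate of the reaction energy at B3LYP-D3(BJ)/def2-TZVP is the value at B3LYP-D3(BJ)/def2-SVP plus 5.1 kcal/mol, give or take 1.5 kcal/mol (how far that span reaches from its median); the margin tells how well the one level can stand in for the other in this class, not how accurate either is.

Applied to this step, the rule turns -35.1 kcal/mol into -30.0 kcal/mol (plus 5.1 kcal/mol), where B3LYP-D3(BJ)/def2-TZVP gives -31.6 kcal/mol, a gap of 1.6 kcal/mol, outside the margin. B3LYP-D3(BJ)/def2-TZVP puts this step's reaction energy too high: on the same geometries ωB97M-V/def2-TZVP gives -43.7 kcal/mol.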